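A forecaster with only the structures in hand would look first at which ends of the two molecules can meet. The step as drawn is `CC[C:2](C)=[N+:4]=[N-:6].FC(F)[C:3]#[CH:7]>>CC[C@@:2]1(C)[N:4]=[N:6][C:3](C(F)F)=[CH:7]1`.

The step drawn here, read from left to right, is a 1,3-dipolar cycloaddition of a diazo compound to an alkyne.

Here partner A is `CC[C:2](C)=[N+:4]=[N-:6]`, which bears C2, N4 and N6, and partner B is `[CH:7]#[C:3]C(F)F`, which bears C3 and C7.

What can be read off the drawing? C2 carries an ethyl and a methyl group and is double-bonded to N4, and N4 carries the terminal N6. C3 carries the difluoromethyl group, and C7 carries a hydrogen. Two bonds form, C2-C7 and N6-C3. C2-N4 drops to a single bond, and C3-C7 drops from a triple to a double bond. The product ring holds five atoms.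

The forecaster reasoned that the ethyl and methyl groups on C2 would make it the nucleophilic end of the dipole, with N6 as the electrophilic end. The forecaster argued that the difluoromethyl group should draw electron density away from C7 and make that carbon the site for attack. The forecaster judged the push from the alkyl groups strong and the difluoromethyl group a mild activator, and it inferred a barrier from that balance. The forecaster reasoned that forming two new bonds and a conjugated ring should be strongly exothermic; it concluded that the saddle point should come early, with long forming bonds. It expected the nitrogen-carbon bond to be noticeably longer than the carbon-carbon bond at the saddle point.

What has to be known to test all this? The geometry of the saddle point comes before anything else. The calculation locates a saddle point with a single imaginary frequency of 389i cm-1, and along the path the bonds change in one stage. How does the motion in that mode divide between the new bonds? C2-C7 makes up 62% of the stretching of the two forming bonds in the imaginary mode, and N6-C3 makes up 38% of the stretching of the two forming bonds in the imaginary mode.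

Next, the distances themselves, each measured against the finished bond. The optimised product has C2-C7 at 1.50 Å at the product end of the path, and the saddle point has C2-C7 at 2.24 Å at the transition state. The forecast of 2.22 Å for C2-C7 proved 0.02 Å too short, which counts as a hit. The nitrogen-carbon bond needs the same check. The ring closes with N6-C3 at 1.43 Å at the product end of the path, and the saddle point has N6-C3 at 2.40 Å at the transition state. The forecast of 2.60 Å for N6-C3 proved 0.20 Å too long.

A distance alone leaves open how much bonding is present, so a second measure is needed. Here by bond order is meant the Wiberg bond order in the IAO basis, by charge the IAO charge, at B3LYP-D3(BJ)/def2-SVP. The saddle point carries a C2-C7 bond order of 0.29 at the transition state and an N6-C3 bond order of 0.20. Among the bonds already present, it has a C2-N4 bond order of 1.29, a C7-C3 bond order of 2.59 and an N4-N6 bond order of 2.29. How far along the way does that put the new bonds? C2-C7 stands at 28% of its change in bond order, and N6-C3 stands at 19% of its change in bond order. The two forming bonds have made 24% of their change in bond order on average. The blind forecast that the transition state would be early holds: the saddle point is early.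

Which way does electron density move between the partners? Partner A has given up 0.16 e of charge at the transition state, and partner B has taken up 0.16 e of charge at the transition state. The frontier orbitals are the next thing to ask about. The gap from the HOMO of partner B to the LUMO of partner A at B3LYP-D3(BJ)/def2-SVP, 7.5 eV, is larger than the gap from the HOMO of partner A to the LUMO of partner B at B3LYP-D3(BJ)/def2-SVP, 5.3 eV.

What remains is the cost, and any energy needs a convention before it means anything. In what comes next, unless something else is named, barriers are counted from the separated molecules and given in enthalpy, in the gas phase, at ωB97M-V/def2-TZVP//B3LYP-D3(BJ)/def2-SVP. What does it take to bend the partners, and what comes back once they interact? The 12.9 kcal/mol of electronic energy to distort partner A, the 7.7 kcal/mol of electronic energy to distort partner B and the electronic interaction energy of -15.4 kcal/mol between them add up to the barrier of 5.2 kcal/mol in electronic energy above the separated molecules at B3LYP-D3(BJ)/def2-SVP in the gas phase. Does a polar continuum change that picture? At B3LYP-D3(BJ)/def2-SVP, in electronic energy, the SMD (solvation model based on density) continuum model of acetonitrile in place of the gas phase moves the barrier, counted from the separated molecules, by 0.4 kcal/mol: the two values count as about the same. How much does the whole step release? The calculation assigns it a -60.8 kcal/mol reaction energy in enthalpy between the separate, relaxed molecules of the two sides at ωB97M-V/def2-TZVP//B3LYP-D3(BJ)/def2-SVP in the gas phase. One question is left, how high the climb stands when the functional is varied. The barrier in enthalpy above the separated molecules in the gas phase, always with the saddle point and the minima on both sides as optimised at B3LYP-D3(BJ)/def2-SVP, comes to 5.6 kcal/mol at B3LYP-D3(BJ)/def2-SVP, 7.6 kcal/mol at B3LYP-D3(BJ)/def2-TZVP, 6.5 kcal/mol at PBE0-D3(BJ)/def2-TZVP, 10.5 kcal/mol at ωB97X-D/def2-TZVP and 8.4 kcal/mol at ωB97M-V/def2-TZVP. The blind forecast of 13.5 kcal/mol for the barrier in enthalpy above the separated molecules at ωB97M-V/def2-TZVP//B3LYP-D3(BJ)/def2-SVP in the gas phase proved 5.1 kcal/mol too high.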